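Student: Can you take me through this ring opening, from the closed ring to the open chain?

Tutor: Gladly. Let us start at the reactant end of the path, with the ring just as it is drawn. Here is the whole reaction: `FC(F)(F)[C:7]1=[CH:8][C@H:1](c2ncco2)[O:3]1>>FC(F)(F)[C:7](/[CH:8]=[CH:1]/c1ncco1)=[O:3]`. On the left stands a molecule that holds a four-membered ring. Its ring atoms, going round, are C7, C8, C1 and O3. C7 carries the trifluoromethyl group and has a double bond to C8. C8 carries one hydrogen and has a single bond to C1. C1 is the stereocentre of the molecule: it bears one hydrogen and the oxazole ring, and its bond to O3 closes the ring. O3 is also joined to C7, and this oxygen is the one atom in the ring that is not carbon.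

On the right the four-membered ring is gone. C7 is a ketone carbon with the trifluoromethyl group on it, and O3 is its carbonyl oxygen. C8 and C1 share a double bond, drawn trans, with the oxazole ring on C1.

The step drawn here, read from left to right, is a four-electron ring opening of a 2H-oxete.

Now lay the two drawings side by side and compare them bond by bond. One bond breaks: O3-C1. O3-C7 rises to a double bond, C8-C1 rises to a double bond, and C7-C8 drops to a single bond. The bond to keep your eye on along the way is O3-C1, the one drawn as breaking.

A word on the numbers that are coming. Energies are given in electronic energy at B3LYP-D3(BJ)/def2-SVP in the gas phase, unless something else is named, and a barrier is counted from the minimum at the reactant end of the path. Charges are IAO charges and bond orders are Wiberg bond orders in the IAO basis.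

The path runs in one stage. Where does the transition state lie? The transition state lies at 51% of the stretch of the path in which the bonds change. There, O3-C1 is the bond to look at. 51% into the stretch of the path in which the bonds change, the electronic energy at B3LYP-D3(BJ)/def2-SVP in the gas phase stands at 15.9 kcal/mol above the minimum at the reactant end of the path; O3-C1 is 1.97 Å long (bond order 0.50).

How high is the barrier? The calculation gives a barrier in electronic energy above the minimum at the reactant end of the path at B3LYP-D3(BJ)/def2-SVP in the gas phase that comes to 15.9 kcal/mol. Right beside it stands a barrier in electronic energy above the minimum at the reactant end of the path at ωB97M-V/def2-TZVP//B3LYP-D3(BJ)/def2-SVP in the gas phase that comes to 21.4 kcal/mol.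

How far has the bond change come at the transition state? Judged by how far the bond change has come at the transition state, 47% (under 40% early, over 60% late), the transition state is central; the per cent of the stretch says where it lies on the way, which is another measure.

Stay with O3-C1 for one further point of the path. 97% into the stretch of the path in which the bonds change, the electronic energy at B3LYP-D3(BJ)/def2-SVP in the gas phase stands at 3.0 kcal/mol above the minimum at the reactant end of the path; O3-C1 is 2.28 Å long (bond order 0.12).

The point at 97% of that stretch is not the path's end: its energy stands 38.6 kcal/mol above the minimum at the product end of the path. The ring opening as drawn has a reaction energy in electronic energy between the minima at the two ends of the path at B3LYP-D3(BJ)/def2-SVP in the gas phase that comes to -35.6 kcal/mol.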